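`O=[N+]([O-])[C@H:4]1[CH:5]=[N:9][CH2:8]1`

I start with what is drawn. The reactant holds a four-membered ring with one nitrogen in it. A nitro group sits on C4, and C4 also carries one hydrogen and is a stereocentre. Next to C4 stands C5, a ring carbon with one hydrogen. C5 is double-bonded to N9. N9 bears no hydrogen and is joined to C8, a methylene carbon. C8 closes the ring back to C4. So the nitro group stands on one end of the C4-C8 bond and the methylene group forms the other end.

Here is the reaction as drawn: `O=[N+]([O-])[C@H:4]1[CH:5]=[N:9][CH2:8]1>>O=[N+]([O-])/[CH:4]=[CH:5]/[N:9]=[CH2:8]`

I read the right-hand side next. It is an open chain that runs C4, C5, N9, C8. The nitro group still stands on C4, with its formal plus on nitrogen and its formal minus on one oxygen. C4 and C5 each carry one hydrogen. C8 is now a methylene end on N9.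

I commit to the list of changes. C4-C8 breaks. C4-C5 rises to a double bond. N9-C8 rises to a double bond. C5-N9 drops to a single bond. No bond of the nitro group is on my list.

The step drawn here, read from left to right, is a four-electron ring opening of a 1-azetine.

I need my conventions in place now. Unless something else is named, an energy here is an electronic energy at B3LYP-D3(BJ)/def2-SVP in the gas phase, and a barrier is counted from the minimum at the reactant end of the path. The bond orders are of Wiberg's kind, in the IAO basis and the charges are IAO charges.

The bond I watch is C4-C8, the one that breaks. 27% into the stretch of the path in which the bonds change, the electronic energy at B3LYP-D3(BJ)/def2-SVP in the gas phase stands at 25.5 kcal/mol above the minimum at the reactant end of the path; C4-C8 is 1.96 Å long (bond order 0.75).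

Where does the transition state lie? The transition state lies at 41% of the stretch of the path in which the bonds change. How far have the bond changes come there? Judged by how far the bond changes have come, the transition state is central.

How high is that saddle point? The calculation finds a barrier of 28.8 kcal/mol in electronic energy above the minimum at the reactant end of the path at B3LYP-D3(BJ)/def2-SVP in the gas phase. I set beside it a barrier of 32.3 kcal/mol in electronic energy above the minimum at the reactant end of the path at ωB97M-V/def2-TZVP//B3LYP-D3(BJ)/def2-SVP in the gas phase.

Does the path split into stages? The path runs in one stage.

Where is the midpoint of the change in the breaking bond? C4-C8 is half changed at 44% of the stretch of the path in which the bonds change.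

I go on along the path and stay with C4-C8. 49% into the stretch of the path in which the bonds change, the electronic energy at B3LYP-D3(BJ)/def2-SVP in the gas phase stands at 27.7 kcal/mol above the minimum at the reactant end of the path; C4-C8 is 2.16 Å long (bond order 0.44). At 49% of that stretch the path is not yet at its end: the energy there lies 37.8 kcal/mol above the minimum at the product end of the path. The step carries a reaction energy of -10.1 kcal/mol in electronic energy between the minima at the two ends of the path at B3LYP-D3(BJ)/def2-SVP in the gas phase.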